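Notes to self on the ketene plus aminoketone step, `O=[C:3]=[CH2:5].C[CH2:6][C:9](=O)CN>>C[CH2:6][C:3](=O)[CH2:5][C:9](=O)CN`. Start with what the drawings show. The ketene `[CH2:5]=[C:3]=O` has just two carbons: C3 carries the oxygen, C5 is the terminal methylene end. The ketone `C[CH2:6][C:9](=O)CN` has its carbonyl carbon C9 between two groups: on one side the ethyl group, attached through its methylene C6, on the other side the aminomethyl group. In the product `C[CH2:6][C:3](=O)[CH2:5][C:9](=O)CN` the two ketene carbons sit between C6 and C9, giving a chain with two carbonyl groups separated by the C5 methylene.

Bookkeeping of the bonds. C5-C9 forms. C6-C3 forms. C6-C9 breaks. C5-C3 drops to a single bond. The reacting atoms C3, C5, C9 and C6 form a ring of four atoms at the transition state. The aminomethyl group and the methyl on C6 keep all their bonds as drawn.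

What would one expect from the structures alone? The forecaster reasoned that C5 should act as the nucleophilic end and C9 as the electrophilic one, so that their contact would come as the natural opening move. The forecaster thought that density would then build up on the ketone oxygen and that this would weaken the link from C9 to the ethyl group. The forecaster argued that the ethyl group would have to be bound to the ketene carbonyl carbon to a good degree while its old bond still existed, since a bare alkyl fragment was thought to be unviable. On the sequence of those two bonds, it therefore expected formation to run ahead of cleavage. The forecaster pictured the path as two stages through one saddle, the joining of the two partners and then the migration. The forecaster judged that cutting a carbon-carbon single bond in a four-centre arrangement with no catalyst should be costly, and it expected the relief from consuming the ketene to arrive only towards the end. From that it guessed a transition state midway along the path, with a high barrier.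

Now the calculation. Conventions, to be kept in mind for everything below: what follows is electronic energy at B3LYP-D3(BJ)/def2-SVP in the gas phase wherever nothing else is named, with each barrier counted from the complex of the two partners. Also, by bond order is meant the Wiberg bond order in the IAO basis, by charge the IAO charge.

At the reactant end the thing to look at is the distance between the two partners and the state of the old ethyl bond: 2% into the stretch of the path in which the bonds change, the electronic energy at B3LYP-D3(BJ)/def2-SVP in the gas phase stands at 19.7 kcal/mol above the complex of the two partners; C5-C9 is 2.25 Å long (bond order 0.13), C6-C3 is 2.82 Å long (0.00), C6-C9 is 1.53 Å long (0.97).

Where does the top of the path lie? The transition state comes at 51% of the stretch of the path in which the bonds change. Regarding its position, the blind forecast that the transition state would be central holds: judged by how far the bond changes have come, the transition state is central.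

How high is it? The path's own top corresponds to a barrier in electronic energy above the complex of the two partners at B3LYP-D3(BJ)/def2-SVP in the gas phase that comes to 63.4 kcal/mol. A single-point energy on the same geometry gives a barrier in electronic energy above the complex of the two partners at ωB97M-V/def2-TZVP//B3LYP-D3(BJ)/def2-SVP in the gas phase that comes to 66.1 kcal/mol. For the height, then: the blind forecast of 55.0 kcal/mol for the barrier in electronic energy above the complex of the two partners at B3LYP-D3(BJ)/def2-SVP in the gas phase was 8.4 kcal/mol too low.

Past the top, the place to look is the ethyl methylene, between its old partner and its new one: 75% into the stretch of the path in which the bonds change, the electronic energy at B3LYP-D3(BJ)/def2-SVP in the gas phase stands at 40.5 kcal/mol above the complex of the two partners; C5-C9 is 1.56 Å long (bond order 0.90), C6-C3 is 2.06 Å long (0.64), C6-C9 is 2.18 Å long (0.15).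

Do the bonds change one by one? In the calculation, along the path C5-C9 changes before C6-C9. Likewise, along the path C6-C3 lags behind C5-C9. That leaves the pair at C6. The blind forecast that C6-C3 would change before C6-C9 along the path is one that the numbers lean against: the bond orders past the top put the breaking of C6-C9 ahead, though not by enough on every measure for a firm call.

As to the overall shape of the path, the forecast that the path would run in two stages does not hold: the path runs in one stage.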